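Notes to self on this step, drawn left to right: `COC(=O)Cc1cc[c:2](-[c:1]2[n:5][o:9][c:7](=O)[o:8]2)s1>>COC(=O)Cc1cc[c:2]([N:5]=[C:1]=[O:8])s1.O=[C:7]=[O:9]`.

The forecaster reasoned at once that the five-membered ring would come apart and that the thiophene ring would migrate from C1 to N5, all in a single transition state. Reading the drawing: C2 is a carbon of the thiophene and carries C1 of the five-membered ring. C1 is bonded to N5 and O8, N5 is bonded to O9, and both O9 and O8 are bonded to C7, which also carries a carbonyl oxygen. C2-N5 forms, while C2-C1, N5-O9 and C7-O8 break. C7 leaves with O9 and its carbonyl oxygen as carbon dioxide, and N5, C1 and O8 stay on C2 as the isocyanate.

As drawn, from left to right, this step is a loss of carbon dioxide from a dioxazolone to an isocyanate (the Lossen type).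

How high should the barrier be? The forecaster argued that the thiophene carbon would be electron-rich and able to donate into a three-centre array of C1, C2 and N5. That donation should stabilise the bridging arrangement. The forecaster reasoned that the departing carbon dioxide would be very stable and would supply a strong pull. The forecaster assumed that the ester side chain on the far side of the thiophene would be too remote to change much. The forecaster concluded that these effects should ease the barrier. It reasoned its way from there to one definite figure.

What about the geometry at the saddle point? The forecaster pictured C2 roughly equidistant from C1 and N5 in a bridged three-centre arrangement. C2-C1 should stay somewhat shorter than C2-N5, since the cleavage of N5-O9 would lead and the shift would still be under way. The forecaster reasoned that a very exothermic step should avoid a late transition state. The forecaster concluded that bridging this developed would make the transition state central.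

Now the calculation. The saddle point carries a single imaginary frequency of 430i cm-1. Start with the new bond, where the optimised structure has a C2-N5 distance of 2.10 Å at the transition state. The forecast of 2.02 Å for C2-N5 came out 0.08 Å too short, which counts as a hit. The path ends with a C2-N5 distance of 1.37 Å at the product end of the path.

The bond to the old ring is the next question. Here the path opens with a C2-C1 distance of 1.44 Å at the reactant end of the path and reaches a C2-C1 distance of 1.50 Å at the transition state. The forecast of 1.88 Å for C2-C1 came out 0.38 Å too long.

Then the two bonds inside the ring. The nitrogen-oxygen bond spans an N5-O9 distance of 1.41 Å at the reactant end of the path and an N5-O9 distance of 1.96 Å at the transition state. On the carbonyl side of the ring, the matching pair is a C7-O8 distance of 1.38 Å at the reactant end of the path and a C7-O8 distance of 2.02 Å at the transition state.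

Now the energies. Unless something else is named, an energy here is an electronic energy at M06-2X/def2-TZVP on geometries from B3LYP-D3(BJ)/def2-SVP in the gas phase and a barrier is counted from the minimum at the reactant end of the path. Continuum media go down here for the record, on their own footing. The barrier, counted from the reactant at its lowest located minimum, falls by 2.2 kcal/mol on the way from the gas phase into the SMD (solvation model based on density) continuum model of acetonitrile, at B3LYP-D3(BJ)/def2-SVP, in electronic energy. The barrier, counted from the reactant at its lowest located minimum, moves by 1.0 kcal/mol on the way from the gas phase into the SMD (solvation model based on density) continuum model of toluene, at B3LYP-D3(BJ)/def2-SVP, in electronic energy: the two values count as about the same. Back to the gas-phase climb, across the methods on the same geometries. With the saddle point and the minima on both sides kept as optimised at B3LYP-D3(BJ)/def2-SVP, the barrier in electronic energy above the minimum at the reactant end of the path in the gas phase comes to 39.7 kcal/mol at B3LYP-D3(BJ)/def2-SVP, 50.5 kcal/mol at M06-2X/6-31G(d), 41.2 kcal/mol at ωB97X-D/6-311+G(d,p), 47.5 kcal/mol at ωB97X-D/def2-SVP and 48.0 kcal/mol at M06-2X/def2-TZVP. The blind forecast of 33.0 kcal/mol for the barrier in electronic energy above the minimum at the reactant end of the path at M06-2X/def2-TZVP//B3LYP-D3(BJ)/def2-SVP in the gas phase came out 15.0 kcal/mol too low. The step as a whole comes with a reaction energy of -39.7 kcal/mol between the minima at the two ends of the path, in electronic energy at M06-2X/def2-TZVP//B3LYP-D3(BJ)/def2-SVP in the gas phase.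

Back to the bonds, this time through their electrons. By bond order is meant the Wiberg bond order in the IAO basis, by charge the IAO charge, at B3LYP-D3(BJ)/def2-SVP. The bond being made carries a bond order of 0.21 for C2-N5 at the transition state, and the bond to the old ring carries a bond order of 0.90 for C2-C1. Inside the ring, the bond order of N5-O9 at the transition state, 0.34, is larger than that of C7-O8, 0.26. Around the same ring the saddle point also has a bond order of 1.46 for C1-O8 at the transition state and a bond order of 1.64 for O9-C7.

The oxygens are worth a line. For the one on C1, the path opens with a charge of -0.30 e on O8 at the reactant end of the path and reaches a charge of -0.45 e on O8 at the transition state. For the one on N5, the pair is a charge of -0.21 e on O9 at the reactant end of the path and a charge of -0.32 e on O9 at the transition state.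

What moves in the imaginary mode? N5-O9 makes up 42% of the stretching of the four forming and breaking bonds in the imaginary mode, and C7-O8 makes up 38% of the stretching of the four forming and breaking bonds in the imaginary mode. On the thiophene side, C2-N5 makes up 20% of the stretching of the four forming and breaking bonds in the imaginary mode, and C2-C1 makes up 0% of the stretching of the four forming and breaking bonds in the imaginary mode.

How far has each bond come at the saddle point? C2-N5 has covered 18% of the way to its product bond order at the transition state, and C2-C1 has covered 19% of the way to its product bond order. C2-C1 and C2-N5 are about equally far along at the transition state. For the two ring bonds, N5-O9 has covered 66% of the way to its product bond order at the transition state, and C7-O8 has covered 74% of the way to its product bond order. On average the four forming and breaking bonds stand at 44% of their change in bond order. The blind forecast that the transition state would be central holds: this is a central transition state.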